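Look at what sits on the reacting ends: the azide `CC(C)(C)[N:8]=[N+:5]=[N-:1]` carries a tert-butyl group on N8, and the alkyne `C[C:6]#[C:4]Br` has a bromine on C4 and a methyl group on C6. The whole step, with its labels, is `CC(C)(C)[N:8]=[N+:5]=[N-:1].C[C:6]#[C:4]Br>>CC(C)(C)[n:8]1[n:5][n:1][c:6](C)[c:4]1Br`. As drawn, from left to right, this step is a 1,3-dipolar cycloaddition of an azide to an alkyne. In the azide, the terminal N1 carries no substituent and bears the formal negative charge, while the central N5 bears the formal positive charge. In the alkyne, C4 and C6 are joined by a triple bond. The right-hand side holds a single molecule, `C[c:6]1[n:1][n:5][n:8](C(C)(C)C)[c:4]1Br`, with a five-membered ring of three nitrogens and two carbons and with no formal charges. Two bonds are new on this side. N8-C4 forms between the azide nitrogen that has the tert-butyl group and the carbon that has the bromine. N1-C6 forms between the bare end of the azide and the carbon that has the methyl group. No bond is gone outright. N8-N5 and N5-N1, drawn double in the azide, and C4-C6, drawn triple in the alkyne, are all written as ring bonds in the product.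

In this class two molecules become one; the two reaction energies told here are taken between the separate, relaxed molecules of the two sides, as the product side's energy less the reactant side's; energies, geometries and harmonic frequencies alike come from B3LYP-D3(BJ)/def2-SVP, gas phase; free energies are for ideal gases at 298.15 K, each species at 1 atm. This step's reaction energy: -73.3 kcal/mol in electronic energy, -55.9 kcal/mol in free energy; the correction is +17.4 kcal/mol. +14.2 kcal/mol is the entropy term by itself: two freely moving molecules have become one, which trades translation and rotation for vibration; the rest of the correction, +3.2 kcal/mol, is zero-point energy and thermal enthalpy. Over 22,021 computed steps of every class in which two molecules become one (up to 28 non-hydrogen atoms), the correction has a median of +18.1 kcal/mol, and four in five lie between +16.1 kcal/mol and +19.7 kcal/mol; so a step of no known class is estimated by its electronic reaction energy plus 18.1 kcal/mol, with 2.0 kcal/mol as the margin. That count is mostly of cycloadditions, though, and a whole class of any kind can lie outside its margin, often at about 15 kcal/mol. Set apart as this class, 427 counted steps show a median correction of +18.3 kcal/mol, with +16.9 kcal/mol to +19.8 kcal/mol for four in five; the step told here stands inside that range. The finer rule puts the reaction energy in free energy of a further step of the class at its electronic reaction energy plus 18.3 kcal/mol, margin 1.5 kcal/mol (how far that range reaches from its median); such a margin covers the correction alone and says nothing of how accurate either reaction energy is. This step by the coarser rule: -55.2 kcal/mol, against -55.9 kcal/mol from the calculation, a gap of 0.7 kcal/mol, inside that rule's margin of 2.0 kcal/mol. With the class known, -73.3 kcal/mol plus 18.3 kcal/mol comes to -55.0 kcal/mol, which leaves 0.9 kcal/mol to the computed -55.9 kcal/mol, inside the class's margin of 1.5 kcal/mol; the nearer estimate is the coarser one.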